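The bonds to watch in `C[Si](C)(C)c1cccc(-[c:1]2[n:6][s:9][c:7](=O)[o:2]2)c1>>C[Si](C)(C)c1cccc([C:1]#[N+:6][S-:9])c1.O=[C:7]=[O:2]` are C1-O2 and S9-C7, and both of them break. C1-N6 and C7-O2 are kept, and each of them gains bond order.

Start with the left-hand side. The ring there is five-membered and runs, in turn, through C1, N6, S9, C7 and O2. C1 is the carbon between N6 and O2, and it carries the benzene ring. That benzene ring has a trimethylsilyl group in the meta position, and the group is drawn the same way on both sides of the arrow. C7 stands between S9 and O2 and carries a carbonyl oxygen outside the five-membered ring. The nitrogen-sulfur link is drawn on both sides as well. The left-hand side bears no formal charges.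

Now cut C1-O2 and S9-C7 in the drawing, and the ring comes apart into two fragments. One fragment holds C7, O2 and the carbonyl oxygen, and that is carbon dioxide. In it, C7-O2 rises to a double bond, and C7 ends up with two double bonds to oxygen. The other fragment keeps C1, N6 and S9 on the benzene ring, and this is the nitrile sulfide on the right-hand side. C1-N6 is drawn there as a triple bond. N6 bears a formal plus charge, S9 bears a formal minus charge, and S9 is now a terminal atom. Nothing is added from outside: one molecule goes in and two come out.

How high is the barrier for this step?

Energies are electronic, at B3LYP-D3(BJ)/def2-SVP; the barrier is counted from the minimum at the reactant end of the path; each number in a solvent rests on single points at the gas-phase geometries and is set against the gas phase; 0.5 kcal/mol or less counts as about the same. For this step the calculation finds a barrier of 33.4 kcal/mol in the gas phase. In the conductor-like model acetonitrile lowers the barrier by 1.3 kcal/mol and toluene lowers it by 0.6 kcal/mol. In SMD acetonitrile lowers the barrier by 1.6 kcal/mol and toluene lowers it by 0.9 kcal/mol. The conductor-like model and SMD lie within 0.5 kcal/mol of each other in the barrier, for each solvent. Charges are IAO charges. The labelled atoms are the ring atoms C1, N6, S9, C7 and O2 as drawn, and at them C1-O2 and S9-C7 break, C1-N6 ends as a triple bond and C7-O2 rises to a double bond. The labelled atoms bear 0.19 e less charge, whatever its sign, at the transition state than at the reactant end of the path. In every 100 steps computed alike whose labelled atoms bear over 0.10 e less charge, signs aside, at the transition state, acetonitrile in the conductor-like model lowers the barrier in 31, raises it in 34 and leaves it about the same in 35: this step belongs to the 31 with the lower barrier; in SMD acetonitrile lowers this step's barrier. B3LYP-D3(BJ)/def2-SVP puts this step's gas-phase barrier too low: on the same geometries ωB97M-V/def2-TZVP gives 40.9 kcal/mol.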